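How high is the barrier when this dipole adds to this alkene, and how far have the new bonds come at the transition state?

Let us begin with what a forecaster had in front of it: the structures and the bonds that change, with no number of the calculation at all. The reaction as drawn is `COC(=O)[N-:3][N+:6](C)=[CH2:8].C/[CH:7]=[CH:9]\OC(F)(F)F>>COC(=O)[N:3]1[N:6](C)[CH2:8][C@H:7](C)[C@@H:9]1OC(F)(F)F`. The step drawn here, read from left to right, is a 1,3-dipolar cycloaddition of an azomethine imine to an alkene. Partner A is `[CH2:8]=[N+:6](C)[N-:3]C(=O)OC`, which bears N3, N6 and C8, and partner B is `C/[CH:7]=[CH:9]\OC(F)(F)F`, which bears C7 and C9.

Read the drawing atom by atom. N3 carries the ester group and a formal negative charge. N6 carries a methyl group and a formal positive charge, and it is double-bonded to C8. C7 bears a methyl group, and C9 bears the trifluoromethoxy group. The two bonds that form are C8-C7 and N3-C9. C8-N6 drops to a single bond, and C7-C9 drops to a single bond. The product holds a five-membered ring.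

The forecaster reasoned that N3 was the nucleophilic end of the dipole and that C8 was its electrophilic end. It reasoned that the trifluoromethoxy group would make C7 the electron-rich carbon of the alkene. The forecaster concluded that these pairings pointed the same way, and it expected the new bonds to form unequally. The forecaster expected C8-C7 to be the shorter of the two at the transition state and N3-C9 to be the longer. The forecaster judged the dipole fairly stabilized and the alkene only moderately activated, and it reasoned that the barrier should rest on those two judgments. The forecaster argued that the methyl group on C7 would add some resistance. Even so, it concluded that the transition state would be early.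

Now to the calculation, starting with the frontier orbitals of the separate molecules. Partner A has the HOMO of partner A at -6.0 eV at B3LYP-D3(BJ)/def2-SVP and the LUMO of partner A at -1.6 eV at B3LYP-D3(BJ)/def2-SVP. Partner B has the HOMO of partner B at -7.0 eV at B3LYP-D3(BJ)/def2-SVP and the LUMO of partner B at 0.2 eV at B3LYP-D3(BJ)/def2-SVP. Across the two molecules, the gap from the HOMO of partner B to the LUMO of partner A at B3LYP-D3(BJ)/def2-SVP, 5.4 eV, is smaller than the gap from the HOMO of partner A to the LUMO of partner B at B3LYP-D3(BJ)/def2-SVP, 6.2 eV.

Next comes the height of the climb. The level is ωB97M-V/def2-TZVP//B3LYP-D3(BJ)/def2-SVP in the gas phase, the energies are given in electronic energy and a barrier is counted from the separated molecules, unless something else is named. One barrier in the calculation is a barrier that comes to 2.6 kcal/mol above the separated molecules, in electronic energy at B3LYP-D3(BJ)/def2-SVP in the gas phase. Its parts can be named one by one: the 9.8 kcal/mol of electronic energy to distort partner A, the 8.5 kcal/mol of electronic energy to distort partner B and the electronic interaction energy of -15.7 kcal/mol between them add up to the barrier of 2.6 kcal/mol in electronic energy above the separated molecules at B3LYP-D3(BJ)/def2-SVP in the gas phase. The main figure is a barrier that comes to 8.6 kcal/mol above the separated molecules, in electronic energy at ωB97M-V/def2-TZVP//B3LYP-D3(BJ)/def2-SVP in the gas phase. The blind forecast of 13.0 kcal/mol for the barrier in electronic energy above the separated molecules at ωB97M-V/def2-TZVP//B3LYP-D3(BJ)/def2-SVP in the gas phase proved 4.4 kcal/mol too high. Past the barrier comes a reaction energy of -56.2 kcal/mol between the separate, relaxed molecules of the two sides, in electronic energy at ωB97M-V/def2-TZVP//B3LYP-D3(BJ)/def2-SVP in the gas phase.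

Now the path itself. Along the path the bonds change in one stage. The saddle point has a single imaginary frequency of 346i cm-1. Its geometry comes next, one forming bond at a time. The optimised structure has a C8-C7 distance of 2.23 Å at the transition state. The forecast of 2.20 Å for C8-C7 proved 0.03 Å too short, which counts as a hit. The other forming bond appears as an N3-C9 distance of 2.29 Å. The forecast of 2.60 Å for N3-C9 proved 0.31 Å too long. For comparison, the product end of the path has a C8-C7 distance of 1.54 Å at the product end of the path and an N3-C9 distance of 1.43 Å.

Lengths alone leave open how much bonding has happened, so we turn to the electrons. Charges are IAO charges and bond orders are Wiberg bond orders in the IAO basis, at B3LYP-D3(BJ)/def2-SVP. On the dipole, the path takes the nitrogen end from N3 with a charge of -0.38 e at the reactant end of the path to N3 with a charge of -0.32 e at the transition state. Its carbon end goes from C8 with a charge of -0.21 e at the reactant end of the path to C8 with a charge of -0.16 e at the transition state. On the alkene, the carbon with the methyl group goes from C7 with a charge of -0.13 e at the reactant end of the path to C7 with a charge of -0.19 e at the transition state. Its neighbour goes from C9 with a charge of 0.01 e at the reactant end of the path to C9 with a charge of 0.08 e at the transition state.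

The bonds being made show C8-C7 with a bond order of 0.34 and N3-C9 with a bond order of 0.25. The two bonds inherited from the reactants appear as C8-N6 with a bond order of 1.40 and C7-C9 with a bond order of 1.53. C8-C7 has covered 35% of the way to its product bond order, and N3-C9 has covered 25% of the way to its product bond order. The calculation also assigns a synchronicity of 0.84 at the transition state. On average the two forming bonds stand at 30% of their change in bond order at the transition state. That brings us to the position of the transition state on the path: the blind forecast that the transition state would be early holds: the transition state is early.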